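`CC(=O)[CH:1]=[N+:5]=[N-:2].C[C:4](C1CC1)=[S:8]`

Two bonds have to be made, C1-S8 and N2-C4, and no bond has to break outright in the reaction `CC(=O)[CH:1]=[N+:5]=[N-:2].C[C:4](C1CC1)=[S:8]>>CC(=O)[C@H:1]1[N:5]=[N:2][C@@:4](C)(C2CC2)[S:8]1`. The step drawn here, read from left to right, is a 1,3-dipolar cycloaddition of a diazo compound to a thiocarbonyl group. The diazo compound is `CC(=O)[CH:1]=[N+:5]=[N-:2]`. Its reacting chain runs through C1, N5 and N2: C1 is drawn double-bonded to N5, and N5 double-bonded to N2, with a formal positive charge on N5 and a formal negative charge on the end atom N2. C1 also carries one hydrogen and an acetyl group, joined through its carbonyl carbon. The thioketone is `C[C:4](C1CC1)=[S:8]`. Here C4 is double-bonded to S8 and also carries a methyl group and a cyclopropyl ring, joined through one ring carbon; S8 has no other neighbour. The two ends of the diazo chain meet the two atoms of the thiocarbonyl group: C1 takes S8, and N2 takes C4. In the same step C1-N5 drops to a single bond, and S8-C4 drops to a single bond. N5-N2 is drawn double on both sides of the arrow, and the drawing of the product carries no formal charges. New in `CC(=O)[C@H:1]1[N:5]=[N:2][C@@:4](C)(C2CC2)[S:8]1` is a five-membered ring of C1, N5, N2, C4 and S8, in which S8 links the two carbons. C1 now bears hydrogen, the acetyl group, N5 and S8; C4 bears the methyl group, the cyclopropyl ring, N2 and S8, and both carbons are drawn as stereocentres. Both barriers are electronic energies in the gas phase, counted from the separated molecules, on geometries from B3LYP-D3(BJ)/def2-SVP. This step's barrier is 7.3 kcal/mol at B3LYP-D3(BJ)/def2-SVP and 11.7 kcal/mol at ωB97M-V/def2-TZVP: it moves by +4.4 kcal/mol. Its class, 34 steps computed alike, has a median of +4.2 kcal/mol for that change, with eight of ten from +3.2 kcal/mol to +4.8 kcal/mol: this step lies inside that span. For a next step of this class computed alike: add the class's median to the barrier at B3LYP-D3(BJ)/def2-SVP and allow for 1.0 kcal/mol: in eight of ten or more of these steps the sum lay that near the barrier at ωB97M-V/def2-TZVP. For this step too the sum came within the allowance: 11.5 kcal/mol, 0.2 kcal/mol from its barrier at ωB97M-V/def2-TZVP; without the median added the miss is 4.4 kcal/mol; this step is itself among the 34 steps counted.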